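What sits on the reacting atoms? Start with `O=[C:9]1[CH:2]=[C:6](c2ccccc2)[C@@H:8]1C(F)(F)F`. Its ring has four atoms: the carbonyl carbon C9, C2 carrying one hydrogen, C6 carrying the phenyl group, and C8 carrying one hydrogen and the trifluoromethyl group. C2 and C6 share the ring double bond, and C8 is the one saturated ring carbon, bonded to C9 on one side and to C6 on the other.

What must change? The whole step can be read from `O=[C:9]1[CH:2]=[C:6](c2ccccc2)[C@@H:8]1C(F)(F)F>>O=[C:9]=[CH:2]/[C:6](c1ccccc1)=[CH:8]\C(F)(F)F`. C9-C8 breaks. C9-C2 rises to a double bond and C6-C8 rises to a double bond, while C2-C6 drops to a single bond. C9 ends as the central carbon of a ketene, and the ring is gone.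

Where, then, is the fork? The same four bonds change in `O=[C:9]1[CH:2]=[C:6](c2ccccc2)[C@H:8]1C(F)(F)F>>O=[C:9]=[CH:2]/[C:6](c1ccccc1)=[CH:8]/C(F)(F)F`, and the two paths differ in the new alkene. The reactant is drawn here as the mirror image of the one above, but either enantiomer can take either path. The E-alkene path leads to `O=[C:9]=[CH:2]/[C:6](=[CH:8]\C(F)(F)F)c1ccccc1`, where the trifluoromethyl group stands cis to C2 across the new double bond. The Z-alkene path leads to `O=[C:9]=[CH:2]/[C:6](=[CH:8]/C(F)(F)F)c1ccccc1`, where that group stands trans to C2.

What can be said from the drawings alone? From the structures one would expect the hydrogen and the trifluoromethyl group on C8 to rotate in the same sense as the ring opens. The forecaster reasoned that the trifluoromethyl group would turn inward on the E-alkene path and outward on the Z-alkene path. The forecaster thought that the carbon-fluorine antibonding orbitals would overlap poorly with the developing pi lobes, and that the filled fluorine lone pairs would repel the breaking bond on an inward turn. The forecaster argued that the size of the group would add to this, pressing it against C2 and its hydrogen. The forecaster expected that the Z-alkene path would have the lower barrier.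

Barriers are counted from the reactant at its lowest located minimum; unless something else is named they are given in electronic energy, in the gas phase, at ωB97M-V/def2-TZVP//B3LYP-D3(BJ)/def2-SVP. Concerning the two barriers, the blind forecast that the Z-alkene path would have the lower barrier does not hold: the barrier in electronic energy above the reactant at its lowest located minimum at ωB97M-V/def2-TZVP//B3LYP-D3(BJ)/def2-SVP in the gas phase on the Z-alkene path, 26.1 kcal/mol, and that on the E-alkene path, 27.1 kcal/mol, are about the same.

How wide is that gap, exactly? The barrier in electronic energy above the reactant at its lowest located minimum at ωB97M-V/def2-TZVP//B3LYP-D3(BJ)/def2-SVP in the gas phase of the E-alkene path and that of the Z-alkene path lie 1.0 kcal/mol apart, which counts as about the same. With that gap in hand, the Z-alkene path and the E-alkene path lie too close to name a winner.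

What has to be known about the transition states themselves? How far each ring has opened is the next question, and that needs a convention first. The bond orders are of Wiberg's kind, in the IAO basis, at B3LYP-D3(BJ)/def2-SVP. On where each saddle point lies along its path, the transition state is late in both paths. Which length can be compared directly? The bond that breaks is the natural one. C9-C8 at the Z-alkene transition state, 2.14 Å, is shorter than that bond at the E-alkene transition state, 2.21 Å.

And the far side of the step? The two product molecules can be set against the reactant as well. The reaction energy in electronic energy between the separate, relaxed molecules of the two sides at ωB97M-V/def2-TZVP//B3LYP-D3(BJ)/def2-SVP in the gas phase on the E-alkene path, 1.0 kcal/mol, is lower than that on the Z-alkene path, 4.4 kcal/mol.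

One question remains: what do the two barriers look like at the level used for the geometries? The barrier in electronic energy above the reactant at its lowest located minimum at B3LYP-D3(BJ)/def2-SVP in the gas phase on the Z-alkene path, 23.8 kcal/mol, is lower than that on the E-alkene path, 25.3 kcal/mol.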